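In the reaction as drawn, `[N:5]1(CC[C@H]1/C=C1\Cc2c(C1=O)cc(c(OC)c2)OC)Cc1ccccc1.c1c(ccc(c1)F)[CH2:6][Br:3]>>COc1cc2c(cc1OC)C(=O)/C(=C/[C@@H]1CC[N@@+:5]1(Cc1ccccc1)[CH2:6]c1ccc(F)cc1)C2.[Br-:3]`, two reacting centres face each other. In the substrate, N5 is the nitrogen of a four-membered ring. It carries a benzyl group, and one of its two ring neighbours bears the carbon-carbon double bond of an enone. In the fluorobenzyl bromide, C6 is a methylene carbon between Br3 and a benzene ring, and the fluorine stands para to C6 on that ring. The drawing shows a substitution of halide by a tertiary amine. N5-C6 forms and C6-Br3 breaks in the same step. In the product N5 bears four carbon substituents and a positive charge, and Br3 is a bromide ion.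

From these structures the forecaster reasoned that two neutral partners would have to pay for separating charge into a cation and an anion. It thought the benzylic position should ease the barrier. It judged that quaternising a four-membered ring should cost something. It assumed the nearby enone should slightly reduce the nucleophilicity of N5. The forecaster pictured a late transition state with much of the charge developed. It expected C6-Br3 to be stretched well beyond its normal length. It thought N5-C6 should be fairly advanced but longer than in the product.

For scale, the calculation yields C6-Br3 of length 1.97 Å in the path's first minimum and an N5-C6 distance of 1.52 Å at the product end of the path. The saddle point has lengths of 2.00 Å for N5-C6 and 2.56 Å for C6-Br3 at the saddle point, with N5-C6-Br3 at 158° at the transition state. For the forming bond, the blind guess of 2.05 Å for N5-C6 in the transition state lay 0.05 Å too long. The guess of 2.55 Å for C6-Br3 came out 0.01 Å too short.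

GFN2-xTB yielded charges and Wiberg bond orders. The optimised transition state carries an N5-C6 bond order of 0.35 in the transition state beside a C6-Br3 bond order of 0.45. Which partner gives electrons? The substrate has given up charge at the transition state, and the fluorobenzyl bromide has taken up charge at the saddle point.

How high is the step? Numbers mean gas-phase free energy (Grimme's treatment of low modes, 298 K, 1 atm), counted from the partners' complex, unless said otherwise. Both geometries and energies were produced by a neural network potential named OrbMol v2. This step has a 25.8 kcal/mol barrier. The blind forecast of 21.0 kcal/mol for the barrier proved 4.8 kcal/mol too low. One starting conformer underlies the barrier. The potential mimics ωB97M-V with def2-TZVPD.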